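`FC(F)(F)c1cccc([C:4]2=[CH:1][CH:6]=[CH:9][C@@H:2]2[SiH3:3])c1>>FC(F)(F)c1cccc([C@@:4]2([SiH3:3])[CH:1]=[CH:6][CH:9]=[CH:2]2)c1`

`CO[C:4]1=[CH:1][CH:6]=[CH:9][C@@H:2]1[SiH3:3]>>CO[C@@:4]1([SiH3:3])[CH:1]=[CH:6][CH:9]=[CH:2]1`

As drawn, from left to right, either reaction is a [1,5]-sigmatropic shift of a silyl group around a cyclopentadiene ring.

Same in the 3-(trifluoromethyl)phenyl member and the methoxy member: a ring of five carbons with a silyl group on it. Each reactant is a cyclopentadiene. Going round the ring the atoms are C4, C1, C6, C9 and C2, with C4-C1 and C6-C9 drawn as the double bonds. C2 is the saturated ring carbon. It carries a hydrogen and the silyl group, whose silicon is Si3, and it is bonded directly to C4.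

The reacting bonds are the same in both: Si3-C4 forms and Si3-C2 breaks in the same step. Around the ring, C4-C1 and C6-C9 each drop to a single bond, while C2-C9 and C1-C6 each rise to a double bond.

One group differs, and it stands on C4, the atom that gains the bond to Si3 and the neighbour of C2, the atom that loses it. In the 3-(trifluoromethyl)phenyl member, C4 is bonded to a carbon of a benzene ring, and that ring has the trifluoromethyl group meta to this link. In the methoxy member, C4 is bonded directly to the oxygen of the methoxy group.

Each product is again a cyclopentadiene, now with C4 as the saturated ring carbon. C4 holds both the silyl group and the group that differs, and C2 keeps its hydrogen.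

Both members' barriers are counted from the reactant at its lowest located minimum; which barrier is the lower is said only for gaps over 1.0 kcal/mol; one set of geometries, from the gas phase, serves both media; all barriers here are electronic energies from one level, B3LYP-D3(BJ)/def2-SVP.

The barriers in the gas phase are 17.3 kcal/mol for the 3-(trifluoromethyl)phenyl member and 20.9 kcal/mol for the methoxy member: the two lie 3.6 kcal/mol apart, and the 3-(trifluoromethyl)phenyl member has the lower barrier.

In a conductor-like polarizable continuum model of acetonitrile the calculation gives 17.3 kcal/mol for the 3-(trifluoromethyl)phenyl member and 20.9 kcal/mol for the methoxy member; between the two lies a gap of 3.6 kcal/mol, the 3-(trifluoromethyl)phenyl member being the lower.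

Going from the gas phase to the conductor-like model of acetonitrile, the barrier of the 3-(trifluoromethyl)phenyl member moves by 0.0 kcal/mol, that of the methoxy member by 0.0 kcal/mol; the gap, the methoxy member's barrier less the 3-(trifluoromethyl)phenyl member's, stays at +3.6 kcal/mol: no move, to the tenth.

Across 132 counted pairs of 107 reactions in this class, the same change of medium moves a barrier by 0.1 kcal/mol in the median and a pair's gap by 0.2 kcal/mol, sizes without sign; eight of ten gaps move by 0.5 kcal/mol or less; of the 98 pairs whose gap is called in the gas phase, the order is kept in the conductor-like model of acetonitrile by 95, turned round by none and too close to call for 3; this pair is among those counted.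

Turning to a further pair of the class, take the gap in the gas phase as the estimate of the gap in the conductor-like model of acetonitrile, usually to within 0.5 kcal/mol; against a gap's 0.2 kcal/mol, a barrier's own median move is 0.1 kcal/mol: no more; these numbers leave aside how near the continuum model comes to the truth.

With 0.0 kcal/mol, the move of this pair's gap lies within the 0.5 kcal/mol that eight of ten keep; the pair's order holds: the 3-(trifluoromethyl)phenyl member has the lower barrier in the gas phase and in the conductor-like model of acetonitrile.

How often such an estimate holds was counted on some computed cases of the class; for further cases it may hold less often.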